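Let us start at the board with the step as it is drawn: `COC(=O)C[N+:9](=[CH2:8])[O-:2].N#CC[C:5]#[CH:1]>>COC(=O)C[N:9]1[CH2:8][CH:1]=[C:5](CC#N)[O:2]1`. On the left stand two molecules. In the first, N9 carries a formal positive charge and O2, bonded to it, a formal negative charge. C8 is a methylene end, double-bonded to N9 and carrying two hydrogens. The third substituent on N9 is a methylene arm that ends in the ester group. In the second molecule, C1 is the terminal carbon of the triple bond and carries one hydrogen. C5, at the other end of that triple bond, carries a methylene arm that ends in the cyano group. As drawn, from left to right, this step is a 1,3-dipolar cycloaddition of a nitrone to an alkyne.

Now we read the changes off the drawing. Two bonds form: C8-C1 and O2-C5. The right-hand side shows a five-membered ring of one nitrogen, one oxygen and three carbons. The ester arm stays on N9 and the cyano arm stays on C5. C8-N9 drops to a single bond. C1-C5 is drawn triple on the left of the arrow and double on the right. N9-O2 is drawn single on both sides. On the right, neither N9 nor O2 bears a formal charge.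

That much the drawing gives us, and the rest has to come from the calculation. We settle our terms. Energies are given in electronic energy at B3LYP-D3(BJ)/def2-SVP in the gas phase and a barrier is counted from the complex of the two partners, unless something else is named. By bond order is meant the Wiberg bond order in the IAO basis.

We look at C8-C1 and O2-C5 along the path, and the point at 25% of the stretch of the path in which the bonds change has an electronic energy at B3LYP-D3(BJ)/def2-SVP in the gas phase of 11.3 kcal/mol above the complex of the two partners, with 2.39 Å for C8-C1 (bond order 0.18), 2.27 Å for O2-C5 (0.16).

Where does the transition state lie? The transition state comes at 39% of the stretch of the path in which the bonds change. And how far have the bond changes come there? Judged by how far the bond changes have come at the transition state, 30% on average (under 40% early, over 60% late), the transition state is early; the per cent of the stretch says where it lies on the way, which is another measure. How high is the barrier? The calculation finds a 13.3 kcal/mol barrier in electronic energy above the complex of the two partners at B3LYP-D3(BJ)/def2-SVP in the gas phase, and beside it stands a 15.8 kcal/mol barrier in electronic energy above the complex of the two partners at ωB97M-V/def2-TZVP//B3LYP-D3(BJ)/def2-SVP in the gas phase. The path runs in one stage.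

We turn again to C8-C1 and O2-C5, on the other side of the saddle point. The point at 76% of the stretch of the path in which the bonds change has an electronic energy at B3LYP-D3(BJ)/def2-SVP in the gas phase of 12.3 kcal/mol below the complex of the two partners, with 1.74 Å for C8-C1 (bond order 0.85), 1.74 Å for O2-C5 (0.74). At 76% of that stretch the path is not yet at its end: the energy there lies 34.1 kcal/mol above the minimum at the product end of the path. The step as drawn carries a reaction energy that comes to -46.4 kcal/mol in electronic energy between the minima at the two ends of the path at B3LYP-D3(BJ)/def2-SVP in the gas phase.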